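The forecaster could see the two drawn structures, the list of bonds that change, and the method; it could see no energy, no length and no bond order from the calculation. The reactant is `C[O:5][C:9](=[O:6])[CH:3]=[C:7](C)C` and the product is `C[O:5][C:7](C)(C)[CH:3]=[C:9]=[O:6]`. Read off the drawings, the methoxy oxygen O5 moves from the carbonyl carbon C9 to the carbon C7 that bears two methyl groups. C7-O5 forms and O5-C9 breaks. C7-C3 drops to a single bond, and C3-C9 rises to a double bond. The atoms O5, C9, C3 and C7 make up a ring of four atoms at the transition state.

The forecaster reasoned that a shift of one oxygen across a ring of four atoms should be electronically disfavoured. It reasoned that the oxygen would have only one lone pair suited to carry two partial bonds at once, so the climb was expected to be costly. The forecaster thought that the two methyl groups on C7 would help that carbon take up positive character, and it thought that this polarisation would ease the barrier without changing its nature. The forecaster judged that trading a conjugated ester for a ketene and a tertiary ether should cost energy, so the saddle point was expected to lie late. The forming bond was expected to be already fairly short and the breaking bond to be stretched beyond a normal single bond. The forecaster argued that the small ring would keep the two partial bonds comparable in length, with the breaking bond expected to be the slightly longer one.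

Now the calculation. It finds that the path runs in one stage, and the saddle point has a single imaginary frequency of 464i cm-1. Its geometry shows lengths of 1.88 Å for C7-O5 and 1.61 Å for O5-C9 at the transition state. For reference, the ends of the path have O5-C9 measuring 1.35 Å at the reactant end of the path and C7-O5 measuring 1.43 Å at the product end of the path. A convention is needed for what comes next: charges are IAO charges and bond orders are Wiberg bond orders in the IAO basis, at B3LYP-D3(BJ)/def2-SVP. The calculation gives a bond order of 0.45 for C7-O5 at the transition state and a bond order of 0.64 for O5-C9. As a measure of position, on average the two forming and breaking bonds stand at 44% of their change in bond order. The polarisation at the methyl-bearing carbon can be followed through C7 with a charge of 0.09 e at the reactant end of the path and C7 with a charge of 0.28 e at the transition state.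

The energies come with a convention too: unless something else is named, an energy here is an electronic energy at M06-2X/def2-TZVP on geometries from B3LYP-D3(BJ)/def2-SVP in the gas phase, and a barrier is counted from the minimum at the reactant end of the path. The calculation gives a barrier of 63.0 kcal/mol in electronic energy above the minimum at the reactant end of the path at M06-2X/def2-TZVP//B3LYP-D3(BJ)/def2-SVP in the gas phase. Across the step it gives a reaction energy of 23.6 kcal/mol in electronic energy between the minima at the two ends of the path at M06-2X/def2-TZVP//B3LYP-D3(BJ)/def2-SVP in the gas phase.

The verdicts go item by item. On the height of the climb: the blind forecast of 55.0 kcal/mol for the barrier in electronic energy above the minimum at the reactant end of the path at M06-2X/def2-TZVP//B3LYP-D3(BJ)/def2-SVP in the gas phase came out 8.0 kcal/mol too low. On the place of the saddle point along the path: the blind forecast that the transition state would be late does not hold: the saddle point is central. On the forming bond: the blind forecast of 1.90 Å for C7-O5 at the transition state came out 0.02 Å too long, which counts as a hit. On the breaking bond: the forecast of 2.00 Å for O5-C9 came out 0.39 Å too long.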